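`C[C:8](=O)[O:9]/[C:7](C)=[N:5]/c1cccc(C#N)c1`

A methyl group sits on each of the carbons C7 and C8, and an aryl ring sits on N5, in `C[C:8](=O)[O:9]/[C:7](C)=[N:5]/c1cccc(C#N)c1>>C[C:8](=O)[N:5](c1cccc(C#N)c1)[C:7](C)=[O:9]`. The step drawn here, read from left to right, is a Mumm rearrangement.

What is the reactant? In `C[C:8](=O)[O:9]/[C:7](C)=[N:5]/c1cccc(C#N)c1` the oxygen atom O9 links two carbons. On one side stands C8, the carbon of an acetyl group: it bears its methyl group and a doubly bonded oxygen atom, and its third neighbour is O9. On the other side stands C7, which bears its methyl group, a single bond to O9 and a double bond to N5. Neither structure carries a formal charge.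

What does the nitrogen carry? As drawn, N5 has two neighbours: C7 and one carbon of a benzene ring. That ring has six atoms and holds a cyano group meta to N5. The cyano group lies outside the labelled atoms, and none of its bonds changes between the two structures as drawn.

Which bonds change? N5-C8 forms and O9-C8 breaks, so the acetyl group at C8 leaves O9 for N5. C7-O9 rises to a double bond, and C7-N5 drops to a single bond. One bond forms, one breaks, and two change their order.

What is new in the product? In `C[C:8](=O)[N:5]([C:7](C)=[O:9])c1cccc(C#N)c1` N5 has three carbon neighbours, C7, C8 and the aryl ring, and O9 is now the carbonyl oxygen of C7. The nitrogen carries two acetyl groups, and the product is an imide.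

The geometries come from B3LYP-D3(BJ)/def2-SVP; the barriers, electronic energies in the gas phase, count from the reactant at its lowest located minimum. The barrier of this step: 18.8 kcal/mol at B3LYP/def2-SVP; 17.8 kcal/mol at B3LYP-D3(BJ)/def2-SVP; the move, -1.0 kcal/mol. Over 96 steps of the class, computed alike, that change has a median of -0.9 kcal/mol; its middle eight tenths run from -1.9 kcal/mol to +0.3 kcal/mol: this step lies inside that span. In eight of ten or more of these steps the class's median, added to the barrier at B3LYP/def2-SVP, gave the barrier at B3LYP-D3(BJ)/def2-SVP to within 1.2 kcal/mol: on a next step of the class computed alike allow for that much. This step's own sum, 17.9 kcal/mol, misses its barrier at B3LYP-D3(BJ)/def2-SVP by 0.1 kcal/mol: within the allowance; taken as it is, the barrier at B3LYP/def2-SVP misses that at B3LYP-D3(BJ)/def2-SVP by 1.0 kcal/mol; this step is itself among the 96 steps counted.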